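Take a look at the drawing with me: `c1ccc([C:7]#[N+:2][S-:3])cc1.FC(F)(F)C[C:4]#[CH:8]>>FC(F)(F)C[c:4]1[c:7](-c2ccccc2)[n:2][s:3][cH:8]1`. What sits on the reacting atoms? You see a phenyl ring on C7, a hydrogen on C8 and a methylene on C4, while S3 and N2 carry no group. The new bonds are C7-C4 and S3-C8, and they close the ring of `FC(F)(F)Cc1csnc1-c1ccccc1`.

Now swap one group. In `[CH:8]#[C:4]CC(F)(F)F` the methylene carries a trifluoromethyl group, and in `[CH:8]#[C:4]Cc1ncco1` it carries an oxazol-2-yl ring. Where does that group stand? It is bonded to the methylene, one carbon removed from C4, and it sits on no reacting atom.

What would you predict from the structures alone? The forecaster reasoned that neither group could conjugate with the triple bond across the methylene. It reasoned that induction should carry the effect. The forecaster argued that the sulfur partner would react best with an alkyne whose empty orbital was lowered. It thought that the trifluoromethyl group would pull density off C4 and C8 and would lower that orbital. The forecaster judged the inductive pull of the oxazol-2-yl ring to be weaker. It expected the trifluoromethyl member to have the lower barrier, and it also guessed a value for the gap.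

Here the level is ωB97M-V/def2-TZVP//B3LYP-D3(BJ)/def2-SVP in the gas phase, energies are told in electronic energy and a barrier is measured from the separated molecules, save where something else is named. The blind forecast that the trifluoromethyl member would have the lower barrier does not hold: the barrier in electronic energy above the separated molecules at ωB97M-V/def2-TZVP//B3LYP-D3(BJ)/def2-SVP in the gas phase for the trifluoromethyl member, 11.0 kcal/mol, is higher than that for the oxazol-2-yl member, 9.9 kcal/mol. On the size of the gap, the blind forecast of 1.5 kcal/mol for the gap by which the trifluoromethyl member would lie below the other, both barriers taken in electronic energy above the separated molecules at ωB97M-V/def2-TZVP//B3LYP-D3(BJ)/def2-SVP in the gas phase, came out 2.6 kcal/mol too large. What does the swap do to the barrier, from one member to the other? The barrier in electronic energy above the separated molecules at ωB97M-V/def2-TZVP//B3LYP-D3(BJ)/def2-SVP in the gas phase of the oxazol-2-yl member lies 1.1 kcal/mol below that of the trifluoromethyl member.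

Now go inside each transition state. By bond order is meant the Wiberg bond order in the IAO basis, by charge the IAO charge, at B3LYP-D3(BJ)/def2-SVP. Which bond comes up now? C4 carries the methylene, and the bond to look at is C7-C4, with S3-C8 at the terminal carbon. How do these two stand in each member? S3-C8 and C7-C4 are about equally far along at the transition state of the trifluoromethyl member, and S3-C8 and C7-C4 are about equally far along at the transition state of the oxazol-2-yl member. Now set the members side by side: the two members are about the same in the share of its change in bond order that C7-C4 has made, the share of its change in bond order that S3-C8 has made, the charge on C7, the charge on S3, the charge on C4 and the charge on C8, all at the transition state. Where on the path does the saddle point stand? The transition state is early in both members. And where does the step end? The reaction energy in electronic energy between the separate, relaxed molecules of the two sides at ωB97M-V/def2-TZVP//B3LYP-D3(BJ)/def2-SVP in the gas phase for the trifluoromethyl member, -86.6 kcal/mol, and that for the oxazol-2-yl member, -87.0 kcal/mol, are about the same. How far does the effect hang on the level of theory? The barrier in electronic energy above the separated molecules at B3LYP-D3(BJ)/def2-SVP in the gas phase for the oxazol-2-yl member, 5.9 kcal/mol, is lower than that for the trifluoromethyl member, 7.5 kcal/mol.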